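`C[c:6]1[n:7][n:3][cH:5][n:4][n:11]1.[CH2:10]=[CH2:2]>>C[C@@:6]12[N:7]=[N:3][C@@H:5]([N:4]=[N:11]1)[CH2:2][CH2:10]2`

`C[c:6]1[n:7][n:3][cH:5][n:4][n:11]1.COC(=O)[CH:10]=[CH2:2]>>COC(=O)[C@@H:10]1[C@:6]2(C)[N:7]=[N:3][C@@H:5]([N:4]=[N:11]2)[CH2:2]1`

The two reactions shown share their class: either one, taken from left to right as drawn, is a Diels-Alder reaction of an azine with an alkene or allene.

One group separates the two reactions: C10 of the alkene carries a hydrogen atom in the hydrogen member and a methoxycarbonyl group in the methoxycarbonyl member. On the left-hand side of each reaction stand two molecules: the alkene, with its double bond C10-C2, and a six-membered ring of four nitrogen atoms and two carbon atoms, in which C6 bears a methyl group and C5 a hydrogen atom. The ring runs C6, N7, N3, C5, N4, N11. On the right-hand side stands one molecule, a bridged bicycle with C5 and C6 as its bridgeheads, joined by three two-atom bridges: N7-N3, N11-N4 and C2-C10. Two bonds form in both reactions, C6-C10 and C5-C2. C10-C2 drops to a single bond, as do C6-N7, C6-N11, C5-N3 and C5-N4. N7-N3 and N11-N4 each rise to a double bond. Every pair of atoms bonded on the left-hand side is still bonded on the right-hand side, so no bond is lost. The methoxycarbonyl group sits directly on C10, an atom whose bonds change: on the left-hand side on a carbon of the double bond, next to C2; on the right-hand side on a carbon of the bridge, bonded to both C6 and C2.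

The structures of reactants and products were optimised once, in the gas phase, and both media use them; reaction energies are ranked with their signs, the more negative being the lower, and not ranked at 1.0 kcal/mol or less apart; the reaction energies compared are electronic ones, from the single level B3LYP-D3(BJ)/def2-SVP; either member's reaction energy is a difference between the separate, relaxed molecules of the two sides: right-hand side less left-hand side.

The hydrogen member's reaction energy in the gas phase amounts to -24.9 kcal/mol, the methoxycarbonyl member's to -21.0 kcal/mol; the two differ by 3.9 kcal/mol, with the hydrogen member the lower.

In a conductor-like polarizable continuum model of acetonitrile the hydrogen member shows a reaction energy of -24.8 kcal/mol, the methoxycarbonyl member one of -19.9 kcal/mol: a difference of 4.9 kcal/mol, and the hydrogen member lies lower.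

The difference, the methoxycarbonyl member's reaction energy less the hydrogen member's, is what a formal exchange would cost or give: the methoxycarbonyl member's reaction forwards together with the hydrogen member's backwards.

The hydrogen member's reaction energy shifts by +0.1 kcal/mol between the gas phase and the conductor-like model of acetonitrile; the methoxycarbonyl member's shifts by +1.1 kcal/mol; with its sign, the difference is +3.9 kcal/mol before and +4.9 kcal/mol after the change, 1.0 kcal/mol apart.

For this class the count runs over 319 pairs, which draw on 277 reactions: one reaction energy shifts by 1.5 kcal/mol and a pair's difference by 0.7 kcal/mol (median sizes); in eight pairs out of ten the difference changes by 1.3 kcal/mol at most; a lower member is named in the gas phase in 233 pairs; in the conductor-like model of acetonitrile that member stays lower in 207, gives way in none, and the call is too close in 26; this pair is one of the pairs counted for the class.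

If a further pair from the class is to be judged, carry the difference in the gas phase over unchanged; eight times out of ten the difference in the conductor-like model of acetonitrile lies within 1.3 kcal/mol of that; the ranking is kept in 207 of 233 ranked pairs; single reaction energies are shifted at least twice as much, 1.5 kcal/mol against 0.7 kcal/mol in the median; the counts compare one setting with the other and give no verdict on the continuum model.

Carried over unchanged, this pair's difference would be off by 1.0 kcal/mol, within the 1.3 kcal/mol allowed; and the hydrogen member keeps the lower reaction energy from the gas phase to the conductor-like model of acetonitrile.

How often such an estimate holds was counted on some computed cases of the class; for further cases it may hold less often.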